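On seeing `C[C:6](C)=[C:2](N)/[CH:5]=[C:1](/C)N>>C[C:6]1(C)[C:2](N)=[CH:5][C:1]1(C)N` the forecaster thought of the ring closure of a conjugated diene. As drawn, C1-C6 forms and closes a four-membered ring, C2-C5 rises to a double bond, and C2-C6 and C1-C5 each drop to a single bond. C6 carries two methyl groups, C1 a methyl and an amino group, and C2 a second amino group.

What has to be known about such a step? How high is the climb, how long is the new bond at the top, and where on the path does that top lie? The forecaster reasoned that a bond between two fully substituted carbons would push the barrier up. It argued that the amino groups on C1 and C2 would stabilise the open diene through conjugation partly lost on closure, and that this would raise the forward barrier again. Closure to a four-membered ring was thought to be uphill by its nature. The forecaster concluded that the transition state should therefore lie beyond the midpoint and look more like the closed ring than the open diene. It pictured the ring already taking shape at that point, with the forming bond still long.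

What does the calculation say to each of these points? The height comes first, and an energy needs its convention stated: barriers are counted from the minimum at the reactant end of the path; unless something else is named they are given in electronic energy, in the gas phase, at M06-2X/def2-TZVP//B3LYP-D3(BJ)/def2-SVP. For this closure the calculation arrives at a barrier of 51.4 kcal/mol in electronic energy above the minimum at the reactant end of the path at M06-2X/def2-TZVP//B3LYP-D3(BJ)/def2-SVP in the gas phase. The blind forecast of 42.0 kcal/mol for the barrier in electronic energy above the minimum at the reactant end of the path at M06-2X/def2-TZVP//B3LYP-D3(BJ)/def2-SVP in the gas phase came out 9.4 kcal/mol too low. And the balance between the two ends of the path? Here the computed value is a reaction energy of 12.6 kcal/mol in electronic energy between the minima at the two ends of the path at M06-2X/def2-TZVP//B3LYP-D3(BJ)/def2-SVP in the gas phase.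

How long is the new bond at the top, and against what can that length be read? The finished bond gives the yardstick: a C1-C6 distance of 1.63 Å at the product end of the path. Against this stands a C1-C6 distance of 2.29 Å at the transition state. The forecast of 2.15 Å for C1-C6 came out 0.14 Å too short, which counts as a hit.

How far has each bond come, and does charge shift at the two carbons being joined? Both questions need a definition: by bond order is meant the Wiberg bond order in the IAO basis, by charge the IAO charge, at B3LYP-D3(BJ)/def2-SVP. The calculation sets C6 with a charge of -0.09 e at the reactant end of the path beside C6 with a charge of -0.07 e at the transition state. On the other side of the new bond stand C1 with a charge of 0.14 e at the reactant end of the path and C1 with a charge of 0.17 e at the transition state.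

Does the path pause anywhere on its way? Along the path the bonds change in one stage. For the new bond, C1-C6 has made 46% of its change in bond order at the transition state, with a C1-C6 bond order of 0.43. The remaining three bonds carry a C2-C6 bond order of 1.22, a C2-C5 bond order of 1.49 and a C1-C5 bond order of 1.23.

Where on the path, then, does the top lie? The blind forecast that the transition state would be late does not hold: the saddle point is central.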